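How high is the barrier of `N#Cc1ccc([N:5]=[N+:6]=[N-:7])cc1.C/[CH:8]=[CH:9]\[N+](=O)[O-]>>C[C@H:8]1[N:7]=[N:6][N:5](c2ccc(C#N)cc2)[C@H:9]1[N+](=O)[O-]`, and what does its transition state look like?

On seeing these two structures, the forecaster thought of the nitro group, which should leave the alkene poor in electrons. Before following that thought any further, let us read the drawing together. The step drawn here, read from left to right, is a 1,3-dipolar cycloaddition of an azide to an alkene. Partner A is `N#Cc1ccc([N:5]=[N+:6]=[N-:7])cc1`, which bears N5, N6 and N7, and partner B is `C/[CH:8]=[CH:9]\[N+](=O)[O-]`, which bears C8 and C9. N5 carries the aryl ring with its cyano group, N6 stands in the middle of the azide chain, and N7 is the terminal nitrogen. C9 carries the nitro group and C8 carries the methyl group, and these two groups are drawn cis on the double bond. N5-C9 and N7-C8 are the two new bonds, and they close a ring of five atoms. As drawn, N5-N6 drops to a single bond, and so does C9-C8.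

Now back to the forecaster. It reasoned that electrons should flow mainly from a filled orbital of the azide into an empty orbital of the alkene. The forecaster expected the empty orbital to be largest on C8 and, mistakenly, the filled orbital to be largest on N7, whereas an azide's HOMO is larger on the substituted nitrogen, here N5. That supposed pairing should make N7-C8 the shorter of the two forming bonds at the transition state. The forecaster expected the cyano group to draw density out of N5 and the nitro group to withdraw density from C9, so N5-C9 should stay long.

The barrier came next. The forecaster thought that bending the azide and pyramidalizing the alkene carbons would cost energy. It reasoned that the nitro group should bring the barrier down, while the electron-poor aryl azide and the cis alkene should add some of it back. The forecaster judged that a ring closure releasing energy, with forming bonds still long, should mean an early transition state.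

Keep those expectations in mind, and let us go through the calculation one item at a time, from the orbitals to the geometry and then to the energy. The level is B3LYP-D3(BJ)/def2-TZVP//B3LYP-D3(BJ)/def2-SVP in the gas phase, the energies are given in electronic energy with zero-point energy and a barrier is counted from the separated molecules, unless something else is named. Take the shape of the path. The path runs in one stage.

Now the frontier orbitals. The calculation places the HOMO of partner A at -6.9 eV at B3LYP-D3(BJ)/def2-SVP, along with the LUMO of partner A at -2.1 eV at B3LYP-D3(BJ)/def2-SVP. For the alkene side it has the HOMO of partner B at -8.0 eV at B3LYP-D3(BJ)/def2-SVP, along with the LUMO of partner B at -2.5 eV at B3LYP-D3(BJ)/def2-SVP. The gap from the HOMO of partner A to the LUMO of partner B at B3LYP-D3(BJ)/def2-SVP, 4.4 eV, is smaller than the gap from the HOMO of partner B to the LUMO of partner A at B3LYP-D3(BJ)/def2-SVP, 5.9 eV.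

Let us go to the saddle point and take one forming bond at a time. The bond at the aryl nitrogen shows an N5-C9 distance of 2.16 Å at the transition state. The forecast of 2.45 Å for N5-C9 came out 0.29 Å too long. The bond at the terminal nitrogen comes next, with an N7-C8 distance of 1.99 Å. The forecast of 2.15 Å for N7-C8 came out 0.16 Å too long. For scale, the finished ring has an N5-C9 distance of 1.42 Å at the product end of the path and an N7-C8 distance of 1.48 Å.

Distances alone give only part of the answer to your second question, so we also need bond orders. By bond order is meant the Wiberg bond order in the IAO basis, by charge the IAO charge, at B3LYP-D3(BJ)/def2-SVP. The two forming bonds stand at an N5-C9 bond order of 0.32 at the transition state and an N7-C8 bond order of 0.45. Among the bonds of the two partners, the saddle point has an N5-N6 bond order of 1.38, an N6-N7 bond order of 2.06 and a C9-C8 bond order of 1.41. How far have the forming bonds come? N5-C9 has covered 31% of the way to its product bond order, and N7-C8 has covered 46% of the way to its product bond order. The two forming bonds have made 38% of their change in bond order on average. The blind forecast that the transition state would be early holds: this is an early transition state.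

That leaves the energy. The step as a whole comes with a reaction energy that comes to -19.2 kcal/mol between the separate, relaxed molecules of the two sides, in electronic energy with zero-point energy at B3LYP-D3(BJ)/def2-TZVP//B3LYP-D3(BJ)/def2-SVP in the gas phase. What does reaching the saddle point cost each molecule? The azide side pays an electronic distortion energy of partner A of 24.5 kcal/mol at B3LYP-D3(BJ)/def2-SVP in the gas phase. The alkene side pays an electronic distortion energy of partner B of 10.0 kcal/mol at B3LYP-D3(BJ)/def2-SVP in the gas phase. Against those costs stands an electronic interaction energy of -21.9 kcal/mol between the two distorted partners at the transition state at B3LYP-D3(BJ)/def2-SVP in the gas phase.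

The climb itself comes in two forms. The first form is a barrier that comes to 12.7 kcal/mol above the separated molecules, in electronic energy at B3LYP-D3(BJ)/def2-SVP in the gas phase. The second, which answers your first question, is a barrier that comes to 18.1 kcal/mol above the separated molecules, in electronic energy with zero-point energy at B3LYP-D3(BJ)/def2-TZVP//B3LYP-D3(BJ)/def2-SVP in the gas phase. The blind forecast of 16.0 kcal/mol for the barrier in electronic energy with zero-point energy above the separated molecules at B3LYP-D3(BJ)/def2-TZVP//B3LYP-D3(BJ)/def2-SVP in the gas phase came out 2.1 kcal/mol too low. B3LYP-D3(BJ)/def2-TZVP puts this step's reaction energy too high: on the same geometries ωB97M-V/def2-TZVP gives -29.9 kcal/mol with zero-point energy.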